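Question: for the addition of `[H]/[N:7]=[NH+:2]\[CH-:4]C` to `C[C:6]#[CH:8]`, giving `C[C:6]1=[CH:8][CH:4](C)[NH:2][NH:7]1`, follow the bonds along the reaction path and state where the transition state lies and what barrier the calculation gives.

The bonds change in a ring of five atoms: C4, N2 and N7 from the three-atom partner, C6 and C8 from the alkyne. In the drawn reactant C4 carries the formal negative charge and a methyl group, N2 carries the formal positive charge and one hydrogen, and N7 is joined to N2 by a double bond and also bears one hydrogen. In the alkyne C6 holds the methyl group and C8 is the end with the hydrogen. The whole change is `[H]/[N:7]=[NH+:2]\[CH-:4]C.C[C:6]#[CH:8]>>C[C:6]1=[CH:8][CH:4](C)[NH:2][NH:7]1`.

Two new bonds close the ring. C4-C8 forms between the carbanion carbon and the unsubstituted alkyne carbon. N7-C6 forms between the outer nitrogen and the methyl-bearing alkyne carbon. Inside the ring, N2-N7 drops to a single bond, and the triple bond of the alkyne is drawn as a double bond in the product. The product is a ring of three carbons and two nitrogens, in which both nitrogens keep their hydrogens and each methyl group stays on its own carbon.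

The open questions are these. Where do the four ring-closing atoms stand at the two ends of the stretch in which the bonds change? Does the path have an intermediate? Where on it is the transition state? How high is the barrier?

Two conventions come first. For the energies, the level is B3LYP-D3(BJ)/def2-SVP in the gas phase and the energies are given in electronic energy, unless something else is named; a barrier is counted from the complex of the two partners. For the bonds, the bond orders are of Wiberg's kind, in the IAO basis.

Start at the reactant end and look at the two gaps between the partners, from C4 to C8 and from N7 to C6. The calculation gives that at 1% of the stretch of the path in which the bonds change the electronic energy at B3LYP-D3(BJ)/def2-SVP in the gas phase is 6.2 kcal/mol above the complex of the two partners, with C4-C8 at 2.71 Å (bond order 0.05), N7-C6 at 2.70 Å (0.06).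

Next, the shape of the path: by the calculation, the path runs in one stage. As for the place of the saddle point, the transition state lies at 33% of the stretch of the path in which the bonds change, and judged by how far the bond changes have come, the transition state is early.

The next thing to ask is at which place each new bond reaches the middle of its change. For the carbon-carbon bond the calculation gives that C4-C8 is half changed at 47% of the stretch of the path in which the bonds change. For the nitrogen-carbon bond it gives that N7-C6 is half changed at 53% of that stretch.

Now the height of the saddle point. The calculation gives a 12.9 kcal/mol barrier in electronic energy above the complex of the two partners at B3LYP-D3(BJ)/def2-SVP in the gas phase. On the same geometries the second level gives a 14.4 kcal/mol barrier in electronic energy above the complex of the two partners at ωB97M-V/def2-TZVP//B3LYP-D3(BJ)/def2-SVP in the gas phase.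

Finally, go to the product end and look again at the same two atom pairs, now members of the closed ring. There the calculation gives that at 99% of the stretch of the path in which the bonds change the electronic energy at B3LYP-D3(BJ)/def2-SVP in the gas phase is -53.3 kcal/mol above the complex of the two partners, with C4-C8 at 1.57 Å (bond order 0.97), N7-C6 at 1.50 Å (1.00).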